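Bonds to make and break in `Br[C:3]#[CH:1].Br[B:7](Br)[Br:5]>>Br/[C:3](=[CH:1]/[Br:5])[B:7](Br)Br`: C3-B7 and C1-Br5 to make, B7-Br5 to break. As drawn, from left to right, this step is a haloboration of an alkyne, boron and the halogen adding to one side over four centres. The alkyne is bromoacetylene, a two-carbon molecule in which C3 bears one bromine and C1 bears one hydrogen. The other molecule is boron tribromide, where B7 bears three bromines; the three are equivalent as drawn, and Br5 is the label on the one that goes over to carbon. The triple bond between C3 and C1 becomes a double bond. The product is a substituted alkene: new on C3 is the boron, beside the bromine it already had; new on C1 is Br5, beside its hydrogen; and B7 now bears two bromines and C3. The geometries come from B3LYP-D3(BJ)/def2-SVP; the barriers, electronic energies in the gas phase, count from the separated molecules. From B3LYP-D3(BJ)/def2-SVP to ωB97M-V/def2-TZVP this step's barrier goes from 14.0 kcal/mol to 16.0 kcal/mol: by +2.0 kcal/mol. That move has a median of +4.2 kcal/mol in its class (53 steps computed alike) and runs from +2.6 kcal/mol to +4.9 kcal/mol in eight of ten: this step lies under the lower end of that span. The barrier at ωB97M-V/def2-TZVP of a next step computed alike is estimated by its barrier at B3LYP-D3(BJ)/def2-SVP with the class's median added, give or take 1.6 kcal/mol: eight of ten or more of the counted steps lay inside. This step's own two misses: 2.0 kcal/mol with nothing added, 2.2 kcal/mol with the median added (18.2 kcal/mol against 16.0 kcal/mol); the second is outside the allowance; on this step the median added makes the miss larger, not smaller. This step is one of the 53 steps counted.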